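Student: How does this aryl radical react with the allyl group beside it, and how high does the barrier lie?

Tutor: Look at the step as drawn: `c1(C)cc2c([c:5]c1OC[CH:2]=[CH2:7])C=C1C=CCC(C)([C@@H]1CC2=O)C>>C1CC(C)([C@H]2C(=Cc3[c:5]4c(c(C)cc3C(C2)=O)OC[C@H:2]4[CH2:7])C=1)C`. In the reactant, C5 is the aromatic carbon that carries no hydrogen and no substituent. One ring neighbour of C5 bears the ether oxygen, and the other bears an alkene carbon of the fused ring system. The methyl group sits on the ring carbon next to the one with the oxygen. The oxygen is joined to a methylene group, and that group is joined to C2. C2 carries one hydrogen and is double-bonded to the terminal C7, which carries two.

Now compare the two sides. C2-C5 forms, and C7-C2 turns into a single bond. In the product, C7 is a methylene end with the unpaired electron. As drawn, the step is a closure of a five-membered ring by an aryl radical at an allyl group.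

So two questions come next. How far apart are C2 and C5 in the transition structure, and how much has C7-C2 stretched there?

The computation gives C2-C5 at 2.33 Å at the saddle, beside C2-C5 of length 1.52 Å at the path's end. The allyl bond shows C7-C2 measuring 1.32 Å at the path's reactant end, a C7-C2 distance of 1.34 Å at the saddle point and a C7-C2 distance of 1.48 Å in the path's last minimum.

Next come the energies. Here, gas-phase free energy (1 atm, 298 K, Grimme's treatment of low modes) is meant, measured from the reactant-side minimum. Behind both energies and geometries stands OrbMol v2, which is a neural network potential. This ring closure has a 2.4 kcal/mol barrier. Where does the step finish? The computed answer is a -33.2 kcal/mol reaction energy between the path's two minima. The path was followed from one initial conformer. The potential aims to copy ωB97M-V/def2-TZVPD.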